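`CC[C:9]#[N+:4][CH-:2]/[C:6](C)=[N:8]/c1ccc(Br)cc1`

How far does the group on N8 move the barrier of this ring closure?

Let us put one member on the board and read it before we ask the calculation anything: `CC[C:9]#[N+:4][CH-:2]/[C:6](C)=[N:8]/c1ccc(Br)cc1>>CC[c:9]1[n:4][cH:2][c:6](C)[n:8]1-c1ccc(Br)cc1`. We start at the ethyl end. C9 carries the ethyl group and stands in a triple bond to N4, which bears a formal positive charge. N4 is bonded to C2, a carbon with one hydrogen and a formal negative charge. C2 is bonded to C6, which carries a methyl group and a double bond to N8, and N8 holds the aryl group. The open chain has C9 at one end and N8 at the other.

C9-N8 forms, and this is the one new bond in the drawing; no bond in the drawing breaks. The product has a five-membered ring with three carbon atoms and two nitrogen atoms. In the same step, N4-C9 drops from a triple to a double bond, C2-C6 rises to a double bond and C6-N8 drops to a single bond.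

All of this is common to the whole series. What differs is the group on N8, and it sits directly on the atom that takes up the new bond. The 4-bromophenyl member above has its bromine para to the carbon of attachment. The 2-furyl member, `CCC#[N+][CH-]/C(C)=N/c1ccco1`, brings a five-membered ring with one oxygen atom, and that oxygen is bonded to the carbon of attachment. The 3-pyridyl member, `CCC#[N+][CH-]/C(C)=N/c1cccnc1`, and the 4-pyridyl member, `CCC#[N+][CH-]/C(C)=N/c1ccncc1`, bring a six-membered ring with one ring nitrogen, meta and para to that carbon respectively. The rest are phenyl rings. The 4-cyanophenyl, 4-fluorophenyl and 4-chlorophenyl members join the 4-bromophenyl member with one group para. The 3-cyanophenyl member has its group meta, and the 3,5-difluorophenyl member has two fluorine atoms, both meta.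

So we have three sets on the board: rings with a heteroatom, phenyl rings with a para group, and phenyl rings with meta groups. Do these sets sort the barriers? Now the climb itself, and our terms for it: what follows is electronic energy at ωB97M-V/def2-TZVP on geometries from B3LYP-D3(BJ)/def2-SVP in the gas phase, with each barrier counted from the minimum at the reactant end of the path, wherever nothing else is named.

In rising order of the barrier in electronic energy above the minimum at the reactant end of the path at ωB97M-V/def2-TZVP//B3LYP-D3(BJ)/def2-SVP in the gas phase: the 2-furyl member, 0.4 kcal/mol, and the 3,5-difluorophenyl member, 0.7 kcal/mol, and the 3-pyridyl member, 0.7 kcal/mol, and the 4-bromophenyl member, 0.7 kcal/mol, and the 4-chlorophenyl member, 0.7 kcal/mol, and the 4-cyanophenyl member, 0.7 kcal/mol, and the 4-fluorophenyl member, 0.7 kcal/mol, and the 3-cyanophenyl member, 0.8 kcal/mol, and the 4-pyridyl member, 0.8 kcal/mol, about the same. Across the nine, the calculation gives a range of 0.4 kcal/mol between the lowest and the highest value of the barrier in electronic energy above the minimum at the reactant end of the path at ωB97M-V/def2-TZVP//B3LYP-D3(BJ)/def2-SVP in the gas phase in the series. Beside it we write a range of 0.3 kcal/mol between the lowest and the highest value of the barrier in electronic energy above the minimum at the reactant end of the path at B3LYP-D3(BJ)/def2-SVP in the gas phase in the series.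

Which other quantity moves from member to member along with this barrier? We take the reaction energy next, set by set. The ring with the oxygen comes with a reaction energy for the 2-furyl member of -60.8 kcal/mol in electronic energy between the minima at the two ends of the path at ωB97M-V/def2-TZVP//B3LYP-D3(BJ)/def2-SVP in the gas phase. Among the pyridyl rings we note a reaction energy for the 3-pyridyl member of -61.8 kcal/mol in electronic energy between the minima at the two ends of the path at ωB97M-V/def2-TZVP//B3LYP-D3(BJ)/def2-SVP in the gas phase. Its partner has a reaction energy for the 4-pyridyl member of -60.7 kcal/mol in electronic energy between the minima at the two ends of the path at ωB97M-V/def2-TZVP//B3LYP-D3(BJ)/def2-SVP in the gas phase. The para set opens on the board with a reaction energy for the 4-bromophenyl member of -62.3 kcal/mol in electronic energy between the minima at the two ends of the path at ωB97M-V/def2-TZVP//B3LYP-D3(BJ)/def2-SVP in the gas phase. We add a reaction energy for the 4-cyanophenyl member of -60.1 kcal/mol in electronic energy between the minima at the two ends of the path at ωB97M-V/def2-TZVP//B3LYP-D3(BJ)/def2-SVP in the gas phase. Then comes a reaction energy for the 4-fluorophenyl member of -63.2 kcal/mol in electronic energy between the minima at the two ends of the path at ωB97M-V/def2-TZVP//B3LYP-D3(BJ)/def2-SVP in the gas phase. The last of that set has a reaction energy for the 4-chlorophenyl member of -62.8 kcal/mol in electronic energy between the minima at the two ends of the path at ωB97M-V/def2-TZVP//B3LYP-D3(BJ)/def2-SVP in the gas phase. For the meta set we write a reaction energy for the 3,5-difluorophenyl member of -60.7 kcal/mol in electronic energy between the minima at the two ends of the path at ωB97M-V/def2-TZVP//B3LYP-D3(BJ)/def2-SVP in the gas phase. Its companion has a reaction energy for the 3-cyanophenyl member of -60.9 kcal/mol in electronic energy between the minima at the two ends of the path at ωB97M-V/def2-TZVP//B3LYP-D3(BJ)/def2-SVP in the gas phase. With all nine in front of us, across the series the barrier in electronic energy above the minimum at the reactant end of the path at ωB97M-V/def2-TZVP//B3LYP-D3(BJ)/def2-SVP in the gas phase shows no usable straight-line relation with the reaction energy in electronic energy between the minima at the two ends of the path at ωB97M-V/def2-TZVP//B3LYP-D3(BJ)/def2-SVP in the gas phase.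

Now the geometry of the saddle point. How far apart are the two atoms that are about to bond? The optimised structures show a C9-N8 distance of 2.60 Å at the transition state of the 2-furyl member, beside a C9-N8 distance of 2.63 Å at the transition state of the 4-cyanophenyl member and a C9-N8 distance of 2.66 Å at the transition state of the 4-fluorophenyl member.

And how far has the new bond come in electronic terms? We define our measure: the bond orders are of Wiberg's kind, in the IAO basis, at B3LYP-D3(BJ)/def2-SVP. In the calculation, C9-N8 stands at 8% of its change in bond order at the transition state of the 2-furyl member. On the same measure, C9-N8 stands at 7% of its change in bond order at the transition state of the 4-fluorophenyl member. For the position of the saddle point along the path, the transition state is early in all nine members.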